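The bonds to be made and broken can be read from the reaction as drawn: `CC(C)/[CH:7]=[S+:8]/[O-:9].Fc1ccc([C:6]#[CH:1])cc1>>CC(C)[C@@H:7]1[S:8][O:9][CH:1]=[C:6]1c1ccc(F)cc1`. As drawn, from left to right, this step is a 1,3-dipolar cycloaddition of a sulfine (a thiocarbonyl oxide) to an alkyne. Two bonds have to be made, C7-C6 and O9-C1, and none is broken as drawn. The sulfine `CC(C)/[CH:7]=[S+:8]/[O-:9]` brings a chain of three atoms, C7, S8 and O9. C7 carries one hydrogen and an isopropyl group and is joined to S8 by a double bond. S8 carries a formal positive charge, and O9, at the end of the chain, carries a formal negative charge. The alkyne `[CH:1]#[C:6]c1ccc(F)cc1` brings the two carbons of its triple bond, C6 and C1. C1 is the terminal carbon and bears one hydrogen. C6 bears a benzene ring with a fluorine atom in the para position. The new bonds join the two molecules end to end: the carbon C7 of the sulfine meets the ring-bearing carbon C6, and the oxygen O9 meets the hydrogen-bearing carbon C1. The double bond C7-S8 drops to a single bond. The triple bond C6-C1 becomes a double bond. S8-O9 is drawn as a single bond on both sides of the arrow. No label falls on the isopropyl group or the fluorinated ring, and both are drawn unchanged. The product `CC(C)[C@@H:7]1[S:8][O:9][CH:1]=[C:6]1c1ccc(F)cc1` is neutral as drawn and holds a new ring of five atoms. In that ring, C7 now bears S8, C6, its hydrogen and the isopropyl group and is a stereocentre, while C1 bears O9 and its hydrogen.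

The geometries come from B3LYP-D3(BJ)/def2-SVP; the barriers, electronic energies in the gas phase, count from the separated molecules. This step's barrier is 10.3 kcal/mol at B3LYP-D3(BJ)/def2-SVP and 19.1 kcal/mol at B3LYP-D3(BJ)/def2-TZVP: it moves by +8.8 kcal/mol. For that change the class's median is +8.2 kcal/mol over 511 steps computed alike; eight of ten lie between +6.9 kcal/mol and +9.8 kcal/mol; this step lies inside that span. For a next step of this class computed alike: add the class's median to the barrier at B3LYP-D3(BJ)/def2-SVP and allow for 1.6 kcal/mol: so near the sum came to the barrier at B3LYP-D3(BJ)/def2-TZVP in eight of ten or more of these steps. For this step too the sum came within the allowance: 18.5 kcal/mol, 0.6 kcal/mol from its barrier at B3LYP-D3(BJ)/def2-TZVP.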